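`CO[C:8]1=[CH:5][C@@H:1](F)[C:6]1=O`

Let's start with what the board shows. We have a four-membered ring with a carbonyl at C6. C1 is the saturated ring carbon and carries the fluorine. C8 carries the methoxy group and is joined to C5 by the ring double bond. C6 is bonded to both C1 and C8.

The step as drawn is `CO[C:8]1=[CH:5][C@@H:1](F)[C:6]1=O>>CO[C:8](/[CH:5]=[CH:1]/F)=[C:6]=O`.

As drawn, from left to right, this step is an electrocyclic ring opening of a cyclobutenone to a vinylketene.

Reading the two sides, we see C6-C1 break, C5-C1 rise to a double bond, C8-C5 drop to a single bond and C6-C8 rise to a double bond.

What should that cost? The forecaster reasoned that the methoxy group would stabilise the closed form by passing its lone pair into the enone. It reasoned that the same group would help less on the terminal ketene carbon. The forecaster thought fluorine would be slightly worse placed on an alkene carbon. The forecaster reasoned that opening the four-membered ring would release energy and that these two costs would largely offset the gain. The forecaster judged that fluorine would not lower the barrier much. It expected a barrier somewhat above that of an unsubstituted cyclobutenone. It expected the reaction to end modestly uphill.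

Now we need an energy. Unless something else is named, an energy here is an electronic energy at ωB97M-V/def2-TZVP on geometries from B3LYP-D3(BJ)/def2-SVP in the gas phase, and a barrier is counted from the reactant at its lowest located minimum.

This ring opening has a barrier in electronic energy above the reactant at its lowest located minimum at ωB97M-V/def2-TZVP//B3LYP-D3(BJ)/def2-SVP in the gas phase that comes to 32.3 kcal/mol.

On the height of the climb, the blind forecast of 32.0 kcal/mol for the barrier in electronic energy above the reactant at its lowest located minimum at ωB97M-V/def2-TZVP//B3LYP-D3(BJ)/def2-SVP in the gas phase lies 0.3 kcal/mol under the calculated value and counts as a hit.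

Now we keep the geometries and change the level. On the geometries optimised at B3LYP-D3(BJ)/def2-SVP, the saddle point's and those of the minima on both sides, the barrier in electronic energy above the reactant at its lowest located minimum in the gas phase comes to 27.8 kcal/mol at B3LYP-D3(BJ)/def2-SVP, 31.8 kcal/mol at M06-2X/def2-TZVP, 30.4 kcal/mol at PBE0-D3(BJ)/def2-TZVP and 32.3 kcal/mol at ωB97M-V/def2-TZVP.

We can take two of those entries one at a time. Set against B3LYP-D3(BJ)/def2-SVP, M06-2X/def2-TZVP//B3LYP-D3(BJ)/def2-SVP raises the barrier, counted from the reactant at its lowest located minimum, by 4.0 kcal/mol, both in electronic energy in the gas phase. Likewise, set against B3LYP-D3(BJ)/def2-SVP, PBE0-D3(BJ)/def2-TZVP//B3LYP-D3(BJ)/def2-SVP raises the barrier, counted from the reactant at its lowest located minimum, by 2.6 kcal/mol, both in electronic energy in the gas phase.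

Last, we surround the molecule with a continuum. Going from the gas phase to a conductor-like polarizable continuum model of acetonitrile at B3LYP-D3(BJ)/def2-SVP, in electronic energy, raises the barrier, counted from the reactant at its lowest located minimum, by 1.3 kcal/mol. Going from the gas phase to the SMD (solvation model based on density) continuum model of acetonitrile at B3LYP-D3(BJ)/def2-SVP, in electronic energy, raises the barrier, counted from the reactant at its lowest located minimum, by 2.1 kcal/mol.

Then comes the second pair. Going from the gas phase to a conductor-like polarizable continuum model of toluene at B3LYP-D3(BJ)/def2-SVP, in electronic energy, moves the barrier, counted from the reactant at its lowest located minimum, by 0.7 kcal/mol, which counts as about the same. Going from the gas phase to the SMD (solvation model based on density) continuum model of toluene at B3LYP-D3(BJ)/def2-SVP, in electronic energy, raises the barrier, counted from the reactant at its lowest located minimum, by 1.5 kcal/mol.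

That leaves where the step leads.

The step carries a reaction energy in electronic energy between the minima at the two ends of the path at B3LYP-D3(BJ)/def2-SVP in the gas phase that comes to 12.8 kcal/mol.

The calculation also gives a reaction energy in electronic energy between the minima at the two ends of the path at ωB97M-V/def2-TZVP//B3LYP-D3(BJ)/def2-SVP in the gas phase that comes to 15.9 kcal/mol.

We also find a reaction energy in electronic energy between the separate, relaxed molecules of the two sides at ωB97M-V/def2-TZVP//B3LYP-D3(BJ)/def2-SVP in the gas phase that comes to 14.7 kcal/mol.

The blind forecast of 7.0 kcal/mol for the reaction energy in electronic energy between the separate, relaxed molecules of the two sides at ωB97M-V/def2-TZVP//B3LYP-D3(BJ)/def2-SVP in the gas phase lies 7.7 kcal/mol under the calculated value.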